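What is the barrier of the step `CC[C:8](=O)[N:4](C)/[CH:1]=[N:7]/c1ccccc1Cl>>CC[C:8](=O)[N:7](c1ccccc1Cl)/[CH:1]=[N:4]/C`, and what does its transition state look like? A forecaster had the structures, the bonds that change, the level and the medium in front of it, and no number from the calculation. The step drawn here, read from left to right, is a 1,3-shift of an acyl group between the two nitrogens of an amidine.

On the left, the carbonyl carbon C8 of the propanoyl group is bonded to N4, which also bears the methyl group. C1 carries one hydrogen and joins N4 to N7, and N7 bears the ortho-chlorophenyl group. On the right, C8 is bonded to N7. C8-N7 forms and C8-N4 breaks. N4-C1 rises to a double bond, and C1-N7 drops to a single bond.

The forecaster pictured C8 bridging N4 and N7 in a closed ring through C1. It reasoned that N7 should attack C8 as the nucleophile and that N4 should depart as a leaving group stabilized by becoming the new imine nitrogen. The forecaster argued that closing this ring would cost energy at C8 and at both nitrogens. It expected help from the amidine, with the lone pair on N7 conjugated into it (a mistake, since in the reactant that pair lies in the amidine plane and the conjugated one is on N4) and the carbonyl oxygen taking up the developing negative charge. The forecaster reasoned that two partial bonds to the same carbon should let the electrons flow in a balanced way. It expected the ortho-chlorophenyl group to make N7 a weaker nucleophile than a methyl nitrogen, and that should push the barrier up. That group should also make the forming C8-N7 bond a little longer than the breaking C8-N4 bond at the transition state. The forecaster concluded that these opposing effects should set the height of the barrier. The forecaster reasoned that reactant and product should lie close in energy because each would be an acyl amidine, with the acyl group on a different nitrogen. It expected a central transition state, with two partial carbon-nitrogen bonds nearly equal in length.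

The optimised transition state has C8-N7 at 1.76 Å at the transition state, and the same bond ends at C8-N7 at 1.42 Å at the product end of the path. As to the forming bond, the blind forecast of 1.98 Å for C8-N7 at the transition state was 0.22 Å too long. The breaking bond starts from C8-N4 at 1.41 Å at the reactant end of the path and stands at C8-N4 at 1.82 Å at the transition state. The forecast of 1.93 Å for C8-N4 was 0.11 Å too long, which counts as a hit. Side by side, C8-N7 at the transition state, 1.76 Å, is shorter than C8-N4, 1.82 Å. The guess that the forming bond would be the longer of the two does not hold.

For the energy of the step, what follows is free energy (harmonic, 1 M) at B3LYP-D3(BJ)/def2-SVP in the gas phase, with each barrier counted from the reactant at its lowest located minimum, wherever nothing else is named. On the same optimised structures, one check gives a 39.0 kcal/mol barrier above the reactant at its lowest located minimum, in free energy (harmonic, 1 M) at M06-2X/6-311+G(d,p)//B3LYP-D3(BJ)/def2-SVP in the gas phase. A second check gives a 37.1 kcal/mol barrier above the reactant at its lowest located minimum, in free energy (harmonic, 1 M) at ωB97X-D/6-311+G(d,p)//B3LYP-D3(BJ)/def2-SVP in the gas phase. The reference value is a 36.3 kcal/mol barrier above the reactant at its lowest located minimum, in free energy (harmonic, 1 M) at B3LYP-D3(BJ)/def2-SVP in the gas phase. Regarding the height, the blind forecast of 30.0 kcal/mol for the barrier in free energy (harmonic, 1 M) above the reactant at its lowest located minimum at B3LYP-D3(BJ)/def2-SVP in the gas phase was 6.3 kcal/mol too low. Between the two ends of the step lies a reaction energy that comes to 3.5 kcal/mol between the reactant and the product, each at its lowest located minimum, in free energy (harmonic, 1 M) at B3LYP-D3(BJ)/def2-SVP in the gas phase.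

Next comes the electronic structure of the saddle point. Bond orders are Wiberg bond orders in the IAO basis and charges are IAO charges. The calculation assigns a C8-N7 bond order of 0.54 at the transition state and a C8-N4 bond order of 0.49. Around C1 stand an N4-C1 bond order of 1.54 and a C1-N7 bond order of 1.35. The departing nitrogen has -0.15 e on N4 at the reactant end of the path, then -0.23 e on N4 at the transition state. The attacking nitrogen has -0.31 e on N7 at the reactant end of the path, then -0.25 e on N7 at the transition state. The carbonyl carbon has 0.43 e on C8 at the reactant end of the path, then 0.45 e on C8 at the transition state.

That leaves the position of the saddle point on the path. C8-N7 has covered 50% of the way to its product bond order, and C8-N4 has covered 55% of the way to its product bond order. On average the two forming and breaking bonds stand at 53% of their change in bond order, with a synchronicity of 0.95 at the transition state. The blind forecast that the transition state would be central holds: the transition state is central.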